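Notes to self on a forecast-versus-calculation check. The forecaster could see the two drawn molecules, the product, the list of bonds that change, and the level and medium that would be used. It could see no energy, no length and no bond order from the calculation. The reaction as drawn is `Fc1ccc([C:2]#[N+:1][O-:3])cc1.C[C:8]#[C:5]CO>>C[c:8]1[c:2](-c2ccc(F)cc2)[n:1][o:3][c:5]1CO`. To fix the names: partner A is `[O-:3][N+:1]#[C:2]c1ccc(F)cc1`, which bears N1, C2 and O3, and partner B is `C[C:8]#[C:5]CO`, which bears C5 and C8. Reading the drawing, C2-C8 forms and O3-C5 forms, and that closes the five-membered ring of the product `C[c:8]1[c:2](-c2ccc(F)cc2)[n:1][o:3][c:5]1CO`. C8 carries the methyl group and C5 carries the hydroxymethyl group. C2 carries the fluorophenyl ring.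

Now the forecast, kept brief. The forecaster reasoned that two pi bonds would be traded for two sigma bonds in a single ring-closing event, so that the step should release a great deal of energy. From that it expected a transition state that comes early, with both new bonds still long. The forecaster thought the aryl group on the dipole would take away some reactivity. It reasoned that the alkyne, substituted at both ends, would have neither electronic activation nor strong polarisation. The forecaster also argued that bringing the two molecules into one transition state should still cost something in free energy beyond the complex. A barrier in the middle range was therefore expected. On geometry, the forecaster assumed that the carbon end of the dipole would bond more readily than the oxygen end, so the carbon-carbon contact should be the shorter of the two at the saddle point.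

On to the calculation, geometry first. The reacting atoms form a ring of five atoms at the transition state, and the path runs in one stage. The optimised saddle point has C2-C8 at 2.20 Å at the transition state. For this carbon-carbon distance, the forecast of 2.20 Å for C2-C8 came out exactly right, which counts as a hit. The other new contact comes out as O3-C5 at 2.37 Å. The forecast of 2.40 Å for O3-C5 came out 0.03 Å too long, which counts as a hit. For reference, the finished ring has C2-C8 at 1.44 Å at the product end of the path and O3-C5 at 1.35 Å.

How far have the bonds come at that point? A convention for my later self: bond orders are Wiberg bond orders in the IAO basis and charges are IAO charges, at B3LYP-D3(BJ)/def2-SVP. The analysis shows C2-C8 with a bond order of 0.28 at the transition state and O3-C5 with a bond order of 0.19. In terms of progress, on average the two forming bonds stand at 20% of their change in bond order. On the position of the saddle point along the path, the blind forecast that the transition state would be early holds: this is an early transition state.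

Then the energies. Convention again: unless something else is named, an energy here is a free energy (low modes after Grimme, 1 atm) at ωB97M-V/def2-TZVP on geometries from B3LYP-D3(BJ)/def2-SVP in the gas phase, and a barrier is counted from the complex of the two partners. The two ends of the path are linked by a reaction energy in free energy (low modes after Grimme, 1 atm) between the minima at the two ends of the path at ωB97M-V/def2-TZVP//B3LYP-D3(BJ)/def2-SVP in the gas phase that comes to -68.7 kcal/mol. A split of the electronic barrier into parts is also available: the 20.1 kcal/mol of electronic energy to distort partner A, the 8.6 kcal/mol of electronic energy to distort partner B and the electronic interaction energy of -19.9 kcal/mol between them add up to the barrier of 8.8 kcal/mol in electronic energy above the separated molecules at B3LYP-D3(BJ)/def2-SVP in the gas phase. The climb to the saddle point comes out as a 23.1 kcal/mol barrier in free energy (low modes after Grimme, 1 atm) above the complex of the two partners at ωB97M-V/def2-TZVP//B3LYP-D3(BJ)/def2-SVP in the gas phase. Set against it, the blind forecast of 20.0 kcal/mol for the barrier in free energy (low modes after Grimme, 1 atm) above the complex of the two partners at ωB97M-V/def2-TZVP//B3LYP-D3(BJ)/def2-SVP in the gas phase came out 3.1 kcal/mol too low.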